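`C[CH:1]=[C:8]=O.CC[CH:5]=[O:9]`

C1-C5 forms and C8-O9 forms, and these two new bonds are all that has to be made. No atom leaves either molecule: in the same step, C1-C8 drops to a single bond and C5-O9 drops to a single bond. With its labels, the whole change reads `C[CH:1]=[C:8]=O.CC[CH:5]=[O:9]>>CC[C@H:5]1[C@H:1](C)[C:8](=O)[O:9]1`.

The two molecules are methylketene, `C[CH:1]=[C:8]=O`, and propanal, `CC[CH:5]=[O:9]`. In methylketene, C1 carries a methyl group and one hydrogen and is double-bonded to C8. C8 carries no hydrogen and is double-bonded in turn to an oxygen atom that has no label, because none of the listed bond changes touches it. In propanal, C5 carries an ethyl group and one hydrogen and is double-bonded to O9, which has no other neighbour. The substituents next to the reacting atoms are therefore few: one methyl group on C1 and one ethyl group on C5, with a hydrogen on each of these carbons.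

The product, `CC[C@H:5]1[C@H:1](C)[C:8](=O)[O:9]1`, is a cyclic ester, and its ring is four-membered. Going round that ring, C1 is joined to C5, C5 to O9, O9 to C8 and C8 back to C1. The unlabelled oxygen stays on C8 as a carbonyl oxygen outside the ring, so C8 is now the ester carbon and O9 the ester oxygen within the ring. The methyl group remains on C1, next to the carbonyl carbon C8. The ethyl group remains on C5, next to the ring oxygen O9. Each of these two ring carbons keeps its hydrogen and is a stereocentre in the product as drawn.

This reaction's class has a card, which rests on 30 reactions of our own computing; each is, as drawn, a [2+2] cycloaddition of a ketene with a carbonyl compound to a beta-lactone, and has a path that joins its two ends; all of them pair a monosubstituted ketene with an aliphatic aldehyde, and have 7 to 9 non-hydrogen atoms in all. The level is ωB97M-V/def2-TZVP//B3LYP-D3(BJ)/def2-SVP in the gas phase, the energies are electronic, and a barrier counts from the separated molecules. The card's median barrier is 18.2 kcal/mol, and eight of ten of its barriers lie between 11.7 kcal/mol and 23.1 kcal/mol. As an estimate for a member left out, the median of the others has a mean absolute error of 3.0 kcal/mol; for 50% of the members it lies within two kcal/mol. Made without this reaction, the estimate is 18.2 kcal/mol. Computed for this reaction itself, the barrier is 23.1 kcal/mol. Among the card's barriers this one lies at the upper edge of the span that holds eight of ten. The estimate is 4.9 kcal/mol too low; this miss is larger than the card's mean error, 3.0 kcal/mol. At the saddle point, C1-C5: between 2.32 Å and 2.46 Å in eight of ten of the card's reactions, 2.39 Å by the card's estimate, 2.41 Å in the calculation; C8-O9: between 1.59 Å and 1.80 Å in eight of ten of the card's reactions, 1.75 Å by the card's estimate, 1.71 Å in the calculation. The saddle point is early, judged by how far the bond changes have come.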